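The bonds to be made and broken can be read straight off `O=[N+]([O-])/[CH:4]=[CH:7]/[CH:3]=[CH2:1].CC(=O)/[CH:6]=[CH:5]/C(F)(F)F>>CC(=O)[C@H:6]1[CH2:1][CH:3]=[CH:7][C@H:4]([N+](=O)[O-])[C@@H:5]1C(F)(F)F`: C1-C6 and C4-C5 form, each joining a carbon of one molecule to a carbon of the other, and no bond comes apart completely. One partner is a nitro-substituted diene, an open chain of four carbons running C4, C7, C3, C1. The nitro group, drawn with a positive nitrogen and a negative oxygen, sits on C4, and C1 is a bare methylene end. The other partner is an alkene with a different group at each end of its double bond: an acetyl group on C6 and a trifluoromethyl group on C5, drawn trans to each other. As the new bonds close, C6-C5 drops to a single bond, C1-C3 drops to a single bond, C7-C4 drops to a single bond, and C3-C7 rises to a double bond. The transition state taken here is the exo one, with acetyl as the reference group and the carbonyl s-cis, and its reacting atoms form a ring of six. The product has a new ring of six carbons, with the nitro, trifluoromethyl and acetyl groups on three neighbouring ring atoms, C4, C5 and C6, and C1 as a ring methylene.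

A card (a summary in numbers, counted over reactions of one class) of this reaction's class rests on 36 reactions that we have computed ourselves; each is, as drawn, a Diels-Alder reaction; they all pair a 1-substituted open-chain diene with an (E)-1,2-disubstituted alkene; for each the path counted is the one that puts the dienophile's carbonyl, cyano or nitro group on its double bond exo (away from the diene's inner carbons) and places the carbon that bears it 1,3 to the diene's substituted carbon on the new ring; in all they have 12 to 16 non-hydrogen atoms. The setting: electronic energy, ωB97M-V/def2-TZVP//B3LYP-D3(BJ)/def2-SVP, the gas phase; a barrier is measured from the separated molecules. The card's barriers: median 18.3 kcal/mol; eight in ten from 15.5 kcal/mol to 21.2 kcal/mol. The card's test on itself: each member is left out in turn and given the median of the others; the mean absolute error is 1.9 kcal/mol, and 58% of the estimates lie within two kcal/mol. For this reaction the estimate, the median of the other members, is 18.5 kcal/mol. This reaction's calculated barrier is 16.5 kcal/mol. Of the card's barriers eight in ten fill a range, and this one lies inside it. By 2.0 kcal/mol the estimate is too high: a miss about as large as the card's mean error, 1.9 kcal/mol. The card tells the two forming bonds by their length: in each of its reactions the shorter one and the longer one; at the saddle point, the shorter forming bond (C4-C5 here) spans 2.11 Å to 2.21 Å over the card's middle eight tenths, is estimated at 2.15 Å and calculated at 2.17 Å; the longer forming bond (C1-C6 here) spans 2.24 Å to 2.40 Å over the card's middle eight tenths, is estimated at 2.33 Å and calculated at 2.34 Å.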